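In `N(CC)C(=O)N(c1ncc(c(-n2nccn2)[c:9]1)C(=O)Nc1cccnc1)C[CH:1]=[CH2:2]>>c1(c([c:9]2[CH2:2][CH:1]CN(c2nc1)C(=O)NCC)-n1nccn1)C(=O)Nc1cccnc1`, no bond breaks, the new bond C2-C9 forms, and C2-C1 turns into a single bond. As drawn, the step is a six-membered ring closure by an aryl radical onto an allyl group. C9 is a carbon of the pyridine ring that carries no hydrogen and bears the unpaired electron. Its two ring neighbours carry the urea nitrogen and the triazole ring, which is attached through one of its nitrogens. The urea nitrogen also bears the allyl group, so the tether from C9 to the alkene runs through that nitrogen and the methylene carbon next to C1. C2 is the terminal carbon of the alkene and C1 the inner one. In the product C2 is bonded to C9, and the unpaired electron sits on C1, inside the new ring.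

How far apart do C2 and C9 stand at the transition state? The optimised geometries give C2-C9 at 2.30 Å at the transition state, beside C2-C9 measuring 1.51 Å at the path's product end. And what becomes of the alkene bond across the three structures? C2-C1 shows C2-C1 at 1.32 Å at the reactant end of the path, then a C2-C1 distance of 1.34 Å in the transition structure and a C2-C1 distance of 1.48 Å at the product end.

Two questions on energy remain: how high does the barrier lie, and where does the step finish? Before the energies, a convention: barriers count from the starting minimum, in gas-phase electronic energy. The source of the coordinates and energies is OrbMol v2 (a neural network potential). The calculation yields a barrier of 5.3 kcal/mol. Overall this step has a reaction energy of -39.5 kcal/mol between the path's two minima. The barrier belongs to one starting conformer. The potential imitates ωB97M-V in def2-TZVPD.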